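Look at the starting molecule, `C[C:8](C[N:9](C)[C:3](N)=O)=[O:2]`, before you think about any energy. C8 is a ketone carbon: it carries a methyl group, the doubly bonded oxygen O2, and a methylene group. That methylene leads to N9. What else sits on N9? A methyl group and the carbonyl carbon C3, and C3 in turn holds its own oxygen and an amino group.

Now the product, `C[C:8]1([O:2][C:3](N)=O)C[N:9]1C`. Here C8, the methylene carbon and N9 make a three-membered ring, and O2 bridges from C8 to C3. So what has to happen? N9-C8 forms, C3-O2 forms, and N9-C3 breaks. C8-O2 drops to a single bond. You see that the carbamoyl group moves from nitrogen to oxygen while nitrogen takes hold of the former ketone carbon.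

Which atoms take part at the saddle point? C8, O2, C3 and N9, and there the reacting atoms form a ring of four atoms.

The saddle point and the minima on both sides of it were optimised at B3LYP-D3(BJ)/def2-SVP in the gas phase. Every other level you meet below is a single point on those geometries. Before any energy appears, you need the convention: unless something else is named, an energy here is an electronic energy at B3LYP-D3(BJ)/def2-SVP in the gas phase, and a barrier is counted from the minimum at the reactant end of the path.

Here are the open questions. How high is the barrier of this step? How much does the number move when you change the level and keep the structures? Does the reaction energy move as well?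

Take the shifts one at a time, starting with the level that keeps the basis set. According to the calculation, in electronic energy in the gas phase, the change from B3LYP-D3(BJ)/def2-SVP to B3LYP/def2-SVP//B3LYP-D3(BJ)/def2-SVP moves the barrier, counted from the minimum at the reactant end of the path, by 0.4 kcal/mol, which counts as about the same. Next you go to another functional and another basis set, and in electronic energy in the gas phase, the change from B3LYP-D3(BJ)/def2-SVP to M06-2X/def2-TZVP//B3LYP-D3(BJ)/def2-SVP lowers the barrier, counted from the minimum at the reactant end of the path, by 4.3 kcal/mol. For the third level, in electronic energy in the gas phase, the change from B3LYP-D3(BJ)/def2-SVP to ωB97M-V/def2-TZVP//B3LYP-D3(BJ)/def2-SVP lowers the barrier, counted from the minimum at the reactant end of the path, by 3.8 kcal/mol.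

Now the barriers themselves, in the same order of levels. The calculation gives that with the saddle point and the minima on both sides kept as optimised at B3LYP-D3(BJ)/def2-SVP, the barrier in electronic energy above the minimum at the reactant end of the path in the gas phase comes to 65.1 kcal/mol at B3LYP-D3(BJ)/def2-SVP, 65.5 kcal/mol at B3LYP/def2-SVP, 60.8 kcal/mol at M06-2X/def2-TZVP and 61.3 kcal/mol at ωB97M-V/def2-TZVP.

What about the two ends of the path? At the geometry's own level the calculation gives a reaction energy of 25.3 kcal/mol in electronic energy between the minima at the two ends of the path at B3LYP-D3(BJ)/def2-SVP in the gas phase. The first single point gives a reaction energy of 24.3 kcal/mol in electronic energy between the minima at the two ends of the path at B3LYP/def2-SVP//B3LYP-D3(BJ)/def2-SVP in the gas phase. Then comes a reaction energy of 18.4 kcal/mol in electronic energy between the minima at the two ends of the path at M06-2X/def2-TZVP//B3LYP-D3(BJ)/def2-SVP in the gas phase. The list closes with a reaction energy of 21.3 kcal/mol in electronic energy between the minima at the two ends of the path at ωB97M-V/def2-TZVP//B3LYP-D3(BJ)/def2-SVP in the gas phase.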